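`C[C@:7]12C[C@H](Sc3ccccc3)[C@H:6]([N:2]=[N:3]1)[N:9]=[N:8]2`

A methyl group on C7, one hydrogen on C6 and a phenylthio group on the carbon next to C6: that is what the drawing puts on and beside the reacting atoms in `C[C@:7]12C[C@H](Sc3ccccc3)[C@H:6]([N:2]=[N:3]1)[N:9]=[N:8]2>>C[C:7]1=[N:3][N:2]=[CH:6][C@@H](Sc2ccccc2)C1.[N:9]#[N:8]`. The step drawn here, read from left to right, is a retro-Diels-Alder loss of dinitrogen from the bicyclic adduct of an azine and an alkene.

The reactant `C[C@:7]12C[C@H](Sc3ccccc3)[C@H:6]([N:2]=[N:3]1)[N:9]=[N:8]2` is a bicycle with three two-atom bridges running between C7 and C6. One bridge is the pair N3 and N2, joined by a double bond, with N3 bonded to C7 and N2 bonded to C6. The second bridge is the pair N8 and N9, also joined by a double bond, with N8 bonded to C7 and N9 bonded to C6. The third bridge is all carbon: a methylene group on C7, joined to the carbon that bears the phenylthio group, and that carbon is bonded to C6.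

Two bonds are gone on the product side: C7-N8 breaks and N9-C6 breaks. The pair N8 and N9 leaves as `[N:9]#[N:8]`, dinitrogen. N8-N9 rises to a triple bond. No two atoms that stood apart in the reactant become bonded; what is new lies in bonds between atoms already joined. C7-N3 rises to a double bond, and C6-N2 rises to a double bond, while N2-N3 drops to a single bond. The other product, `C[C:7]1=[N:3][N:2]=[CH:6][C@@H](Sc2ccccc2)C1`, is a six-membered ring with two neighbouring nitrogen atoms in it. C7 and C6 have four neighbours each in the reactant and three each in this product.

The geometries come from B3LYP-D3(BJ)/def2-SVP and stay the same at both levels; electronic energies in the gas phase are used throughout; by reaction energy is meant the difference between the separate, relaxed molecules of the two sides. This step's reaction energy is -35.2 kcal/mol at B3LYP-D3(BJ)/def2-SVP and -37.9 kcal/mol at ωB97M-V/def2-TZVP; the shift is -2.7 kcal/mol. For this class (538 counted steps), the median shift is -3.1 kcal/mol and eight of ten fall between -3.6 kcal/mol and -2.4 kcal/mol; among those counted, this step lies inside that span. As to a further step of the class, the reaction energy at ωB97M-V/def2-TZVP is estimated as the one at B3LYP-D3(BJ)/def2-SVP less 3.1 kcal/mol, usually to within 0.7 kcal/mol (how far the span above reaches from its median); such a margin covers the move from one level to the other and says nothing of the error left at the second. Worked on this step, -35.2 kcal/mol less 3.1 kcal/mol makes -38.3 kcal/mol; the calculation at ωB97M-V/def2-TZVP has -37.9 kcal/mol; the difference, 0.4 kcal/mol, is inside the margin.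

How often such an estimate holds was counted on some computed cases of the class; for further cases it may hold less often.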